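Two bonds have to break in `C/C(c1ccco1)=[C:3]1/[CH2:4][C:5](=O)[O:8]1>>CC(c1ccco1)=[C:3]=[CH2:4].O=[C:5]=[O:8]`: C4-C5 and O8-C3. As drawn, from left to right, this step is a loss of carbon dioxide from a 4-alkylidene beta-lactone to an allene. The reactant `C/C(=[C:3]1/[CH2:4][C:5](=O)[O:8]1)c1ccco1` holds a four-membered ring of C3, C4, C5 and O8. C3 carries the exocyclic carbon-carbon double bond and is singly bonded to the ring oxygen O8 and to the methylene carbon C4. C5 is the carbonyl carbon of the lactone, bonded to C4, to O8 and to its exocyclic oxygen. The other carbon of the exocyclic double bond bears a methyl group and a furan ring, attached through the furan carbon next to the furan oxygen. The two breaking bonds are opposite edges of the four-membered ring, and their loss divides it into a C3-C4 fragment and a C5-O8 fragment. C4-C3 rises to a double bond in the allene `[CH2:4]=[C:3]=C(C)c1ccco1`, where C3 bears two double bonds and C4 is a terminal methylene carbon. C5-O8 rises to a double bond in `O=[C:5]=[O:8]`, where C5 bears two double bonds to oxygen. Barriers from the reactant at its lowest located minimum, in electronic energy, in the gas phase, on geometries optimised at B3LYP-D3(BJ)/def2-SVP. From M06-2X/def2-TZVP to ωB97M-V/def2-TZVP this step's barrier goes from 54.2 kcal/mol to 53.0 kcal/mol: by -1.2 kcal/mol. The 60 steps of its class computed alike show -1.1 kcal/mol in the median for that change, eight of ten between -1.4 kcal/mol and -0.7 kcal/mol: this step lies inside that span. The barrier at M06-2X/def2-TZVP with the class's median added came within 0.4 kcal/mol of the barrier at ωB97M-V/def2-TZVP in eight of ten or more of these steps: allow for as much on a next step of the class. This step's own two misses: 1.2 kcal/mol with nothing added, 0.1 kcal/mol with the median added (53.1 kcal/mol against 53.0 kcal/mol); the second is within the allowance. This step is one of the 60 steps counted.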